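Which bonds have to be made and broken in `[CH:7]#[N+:4][O-:9].CO/[CH:5]=[CH:6]/[N+](=O)[O-]>>CO[C@H:5]1[O:9][N:4]=[CH:7][C@@H:6]1[N+](=O)[O-]`? Let's go through it atom by atom. Two bonds have to be made: C7-C6 and O9-C5. And what has to give way? No bond in this step breaks outright, so look at the multiple bonds. C7-N4 drops from a triple to a double bond, and C6-C5 drops to a single bond. N4-O9 is drawn as a single bond on both sides of the arrow.

Now read the partners. On the left you have a three-atom chain, a nitrile oxide: C7 carries one hydrogen and is triply bonded to N4, and N4 is singly bonded to O9. You see a formal plus on N4 and a formal minus on O9. The second partner is an alkene with a group at each end of its double bond: C5 carries the methoxy group and one hydrogen, and C6 carries the nitro group and one hydrogen.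

Which end meets which? Follow the labels. C7, the carbon end of the chain, joins C6, the carbon with the nitro group. O9, the oxygen end, joins C5, the carbon with the methoxy group.

Walk round the product and you count C5, O9, N4, C7, C6 and back to C5: a five-membered ring. The formal charges on N4 and O9 are gone. N4 is neutral, with its double bond to C7, and O9 is a ring oxygen between N4 and C5. The nitro group keeps its own formal charges and stays on C6, the methoxy group stays on C5, and C7 keeps its hydrogen. As drawn, C5 and C6 each carry four different groups.

C7-C6 and O9-C5 form in the same step. At the saddle point the reacting atoms C7, N4, O9, C5 and C6 form a ring of five atoms.

Energies are electronic, at B3LYP-D3(BJ)/def2-SVP; the barrier is counted from the complex of the two partners; each number in a solvent rests on single points at the gas-phase geometries and is set against the gas phase; 0.5 kcal/mol or less counts as about the same. The calculation gives this step a barrier of 15.6 kcal/mol in the gas phase. With the conductor-like model, acetonitrile lowers the barrier by 0.7 kcal/mol; toluene lowers it by 0.3 kcal/mol: the second counts as about the same as in the gas phase. With SMD, acetonitrile lowers the barrier by 0.9 kcal/mol; toluene lowers it by 0.2 kcal/mol: the second counts as about the same as in the gas phase. For each solvent the two continuum models, the conductor-like one and SMD, give barriers within 0.5 kcal/mol of each other. By charge is meant the IAO charge.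

The labelled atoms are C7, the carbon with one hydrogen, N4 and O9 of the chain, and C5 and C6 of the alkene; at them C7-C6 and O9-C5 form, C7-N4 drops from a triple to a double bond, and C6-C5 drops to a single bond. At the transition state the labelled atoms bear 0.20 e less charge, signs aside, than at the reactant end of the path. Take 100 steps computed alike whose labelled atoms bear over 0.10 e less charge, signs aside, at the transition state: acetonitrile in the conductor-like model lowers the barrier in 31 of them, leaves it about the same in 37 and raises it in 32; this step is among the 31 with the lower barrier; in SMD acetonitrile lowers this step's barrier.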